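The reactant `C[C@H]1C=C(c2cccc(Cl)c2)CN=N1` is a six-membered ring with two double bonds. With its atoms labelled it is `C[C@H:5]1[CH:2]=[C:1](c2cccc(Cl)c2)[CH2:7][N:4]=[N:3]1`. C5 carries a methyl group and a hydrogen, and it is bonded to N3 and to C2. C7 is a methylene carbon between N4 and C1. C1 carries the chlorophenyl group and is doubly bonded to C2, while N3 and N4 are doubly bonded to each other. The two bonds that link the ring carbons to nitrogen are C5-N3 and C7-N4.

Loss of dinitrogen from this ring is written `C[C@H:5]1[CH:2]=[C:1](c2cccc(Cl)c2)[CH2:7][N:4]=[N:3]1>>C/[CH:5]=[CH:2]\[C:1](c1cccc(Cl)c1)=[CH2:7].[N:4]#[N:3]`. C5-N3 and C7-N4 break. C5-C2 rises to a double bond, C1-C7 rises to a double bond, C2-C1 drops to a single bond, and N4-N3 becomes the triple bond of dinitrogen. Both paths start from the same reactant and share this one set of bond changes. The fork lies in the new double bond between C5 and C2. The Z-alkene path ends in the diene `[CH2:7]=[C:1](/[CH:2]=[CH:5]\C)c1cccc(Cl)c1`, with the methyl group and C1 cis across that bond. The E-alkene path ends in the diene `[CH2:7]=[C:1](/[CH:2]=[CH:5]/C)c1cccc(Cl)c1`, with the two trans. In both dienes C7 is a terminal methylene carbon, C1 bears the chlorophenyl group, and C5 keeps its methyl group.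

The forecaster pictured the methyl group and the hydrogen on C5 moving into two positions of the forming diene: one outward and one inward toward C7. It reasoned that a hydrogen could tolerate the inward position and that a methyl group could not. The forecaster expected that the E-alkene path with its outward methyl group would have the lower barrier. It reasoned that the gap would be the difference between an inward methyl group and an inward hydrogen.

Energies are given in electronic energy at ωB97M-V/def2-TZVP//B3LYP-D3(BJ)/def2-SVP in the gas phase, unless something else is named, and a barrier is counted from the reactant at its lowest located minimum. On the direction of the fork, the blind forecast that the E-alkene path would have the lower barrier holds: the barrier in electronic energy above the reactant at its lowest located minimum at ωB97M-V/def2-TZVP//B3LYP-D3(BJ)/def2-SVP in the gas phase on the E-alkene path, 12.3 kcal/mol, is lower than that on the Z-alkene path, 17.8 kcal/mol. The size of the separation is next. The blind forecast of 2.5 kcal/mol for the gap by which the E-alkene path would lie below the other, both barriers taken in electronic energy above the reactant at its lowest located minimum at ωB97M-V/def2-TZVP//B3LYP-D3(BJ)/def2-SVP in the gas phase, came out 3.0 kcal/mol too small. In the calculation, the E-alkene path is favoured over the Z-alkene path, of the paths computed, and the barrier in electronic energy above the reactant at its lowest located minimum at ωB97M-V/def2-TZVP//B3LYP-D3(BJ)/def2-SVP in the gas phase of the Z-alkene path lies 5.5 kcal/mol above that of the E-alkene path.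

Attention now moves to the two breaking bonds at each transition state. By bond order is meant the Wiberg bond order in the IAO basis, by charge the IAO charge, at B3LYP-D3(BJ)/def2-SVP. At the Z-alkene transition state, C5-N3 and C7-N4 are about equally far along. Set beside each other, the two transition states give a direct contrast at the methylene end of the ring: the share of its change in bond order that C7-N4 has made at the Z-alkene transition state, 39%, is larger than that at the E-alkene transition state, 33%. The two paths are about the same in the share of its change in bond order that C5-N3 has made, the charge on C5, the charge on C7, the charge on N4 and the charge on N3, all at the transition state.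

Next come the two dienes with their dinitrogen: the reaction energy in electronic energy between the separate, relaxed molecules of the two sides at ωB97M-V/def2-TZVP//B3LYP-D3(BJ)/def2-SVP in the gas phase on the Z-alkene path, -33.3 kcal/mol, is higher than that on the E-alkene path, -35.4 kcal/mol. A second pair of barriers comes from the level that supplied the geometries: the barrier in electronic energy above the reactant at its lowest located minimum at B3LYP-D3(BJ)/def2-SVP in the gas phase on the Z-alkene path, 13.9 kcal/mol, is higher than that on the E-alkene path, 9.0 kcal/mol.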